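Notes to self, the bonds to make and break in `[BH3-:1][NH3+:4].C/[N:7]=[CH:8]/c1ccc(Cl)cc1>>[BH2:1][NH2:4].C[NH:7][CH2:8]c1ccc(Cl)cc1`: H4-N7 forms, H1-C8 forms, H4-N4 breaks, B1-H1 breaks.

The step drawn here, read from left to right, is a transfer of two hydrogens from an amine borane to an imine.

The amine borane has B1 joined to N4, with three hydrogens on each of the two atoms: H1 is one of those on B1, and H4 is one of those on N4. It is drawn with a formal minus on B1 and a formal plus on N4. The imine carries a methyl group on N7, and N7 is double-bonded to C8. C8 holds one hydrogen and a benzene ring. That six-membered ring has a chlorine para to the ring carbon attached to C8. The ring, its chlorine and the methyl group stand unchanged on both sides of the arrow, and so do the two unnamed hydrogens on B1 and the two on N4.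

Four atoms exchange a hydrogen here. H4 leaves N4 and ends on N7, nitrogen to nitrogen. H1 leaves B1 and ends on C8, boron to carbon. C8-N7 drops to a single bond.

New in the products: N7 now bears the methyl group, the former H4 and C8, which makes the organic product a neutral secondary amine. C8 now bears the former H1, its original hydrogen, the ring and N7. In the other product, B1 and N4 remain joined, each holds two hydrogens, and neither carries a formal charge.

The geometries come from B3LYP-D3(BJ)/def2-SVP; the barriers, electronic energies in the gas phase, count from the separated molecules.

Between M06-2X/def2-TZVP and ωB97M-V/def2-TZVP this step's barrier moves by +1.4 kcal/mol: from 12.7 kcal/mol to 14.1 kcal/mol.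

For that change the class's median is +1.5 kcal/mol over 52 steps computed alike; eight of ten lie between +0.8 kcal/mol and +2.1 kcal/mol; this step lies inside that span.

Add the class's median to a barrier at M06-2X/def2-TZVP: in eight of ten or more of these steps the sum lay within 0.7 kcal/mol of the barrier at ωB97M-V/def2-TZVP; on a next step of the class allow for as much.

For this step the sum is 14.2 kcal/mol and the barrier at ωB97M-V/def2-TZVP 14.1 kcal/mol: 0.1 kcal/mol apart, within the allowance; taken as it is, the barrier at M06-2X/def2-TZVP misses that at ωB97M-V/def2-TZVP by 1.4 kcal/mol; this step is one of the 52 steps counted.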